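In `CC[CH:5]=[C:3]=O.C[C:9](C)=[C:1]=O>>CC[C@H:5]1[C:3](=O)[C:9](C)(C)[C:1]1=O` the bonds to be made are C5-C1 and C3-C9, while C5-C3 and C9-C1 each drops to a single bond.

The step drawn here, read from left to right, is a [2+2] cycloaddition of two ketenes to a cyclobutane-1,3-dione.

One partner, `CC[CH:5]=[C:3]=O`, is ethylketene: its terminal carbon C5 carries an ethyl group and a hydrogen, and its central carbon C3 is double-bonded to oxygen. The other partner, `C[C:9](C)=[C:1]=O`, is dimethylketene: its terminal carbon C9 carries two methyl groups, and its central carbon C1 is double-bonded to oxygen. Each new bond joins the terminal carbon of one molecule to the central carbon of the other. The product `CC[CH:5]1[C:3](=O)[C:9](C)(C)[C:1]1=O` contains a new four-membered ring in which the carbonyl carbons C3 and C1 alternate with C5 and C9. C5 now bears the ethyl group and the hydrogen between two carbonyl carbons and is not a stereocentre (its stereo mark in the first drawing arises only from the atom labels), and C9 is a quaternary carbon with its two methyl groups.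

Counted from the separated molecules: electronic energies, gas phase, geometries from B3LYP-D3(BJ)/def2-SVP throughout. At B3LYP-D3(BJ)/def2-SVP this step's barrier is 16.5 kcal/mol, at B3LYP-D3(BJ)/def2-TZVP 19.6 kcal/mol: a move by +3.1 kcal/mol. In its class, 50 steps computed alike, the same change comes to +3.1 kcal/mol in the median and to between +1.8 kcal/mol and +4.0 kcal/mol in eight of ten: this step lies inside that span. The barrier at B3LYP-D3(BJ)/def2-TZVP of a next step computed alike is estimated by its barrier at B3LYP-D3(BJ)/def2-SVP with the class's median added, give or take 1.3 kcal/mol: it held in eight of ten or more of these steps. If nothing is added, this step's barrier at B3LYP-D3(BJ)/def2-SVP is 3.1 kcal/mol off the one at B3LYP-D3(BJ)/def2-TZVP; the class's median added gives a sum of 19.6 kcal/mol, 0.0 kcal/mol away: within the allowance. This step is one of the 50 steps counted.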